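What can anybody know about this step before a single energy exists? The forecaster could see the structures, the bonds that change, the level, the medium and the question asked. It could see nothing of the calculation: no energy, no length, no charge. Drawn with labels on the reacting atoms, the step is `FC(F)[C:9]#[N+:1][S-:6].CS[CH:4]=[CH2:2]>>CS[C@@H:4]1[S:6][N:1]=[C:9](C(F)F)[CH2:2]1`. As drawn, from left to right, this step is a 1,3-dipolar cycloaddition of a nitrile sulfide to an alkene. Partner A is `FC(F)[C:9]#[N+:1][S-:6]`, which bears N1, S6 and C9, and partner B is `[CH2:2]=[CH:4]SC`, which bears C2 and C4.

The drawing itself settles a few matters. The product is a five-membered ring. That ring holds S6, N1, C9, C2 and C4, with the difluoromethyl group on C9 and the methylthio group on C4. C9-C2 forms and S6-C4 forms, while C2-C4 drops to a single bond. The triple bond drawn between C9 and N1 ends as a double bond. Everything beyond this is inference, and the inference deserves to be laid out before it is tested.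

The forecaster reasoned that the difluoromethyl group should make C9 electrophilic and that the methylthio group should raise the donor orbital of partner B. It reasoned that C2 should be the nucleophilic end of partner B and that S6 should pair with C4. The forecaster thought that this match of polarities should ease the barrier. The forecaster thought that partner A should be intrinsically reactive, and it reasoned that this should ease the barrier further. Because the attack of partner B on C9 should dominate, the forecaster expected C9-C2 to be the shorter contact at the transition state. The forecaster reasoned that the large soft sulfur should bond over a long distance. The forecaster concluded that the expected barrier and the strongly exothermic ring formation should place the transition state early, with both distances still remote from their final values.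

Each of these claims can now be put to the calculation. What must a barrier be measured from, and how high is it? Unless something else is named, an energy here is an enthalpy at ωB97M-V/def2-TZVP on geometries from B3LYP-D3(BJ)/def2-SVP in the gas phase, and a barrier is counted from the separated molecules. The calculation offers, to begin with, a barrier in enthalpy above the separated molecules at B3LYP/6-31G(d)//B3LYP-D3(BJ)/def2-SVP in the gas phase that comes to 3.2 kcal/mol. Next stands a barrier in enthalpy above the separated molecules at ωB97M-V/def2-TZVP//B3LYP-D3(BJ)/def2-SVP in the gas phase that comes to 2.2 kcal/mol. The blind forecast of 10.0 kcal/mol for the barrier in enthalpy above the separated molecules at ωB97M-V/def2-TZVP//B3LYP-D3(BJ)/def2-SVP in the gas phase came out 7.8 kcal/mol too high.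

What does the step deliver once the ring has closed? For the two ends of the reaction the calculation reports a -60.2 kcal/mol reaction energy in enthalpy between the separate, relaxed molecules of the two sides at ωB97M-V/def2-TZVP//B3LYP-D3(BJ)/def2-SVP in the gas phase.

A sceptic would next want a yardstick for the distances. Where do the new bonds end up? The optimised product has C9-C2 at 1.51 Å at the product end of the path and S6-C4 at 1.87 Å. And where do they stand at the saddle point? The optimised structure there has C9-C2 at 2.23 Å at the transition state. The forecast of 2.20 Å for C9-C2 came out 0.03 Å too short, which counts as a hit. The other contact appears as S6-C4 at 3.30 Å. The forecast of 2.65 Å for S6-C4 came out 0.65 Å too short.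

A distance is still a poor measure of bonding, so what is the bonding itself? Here a scale has to be named: bond orders are Wiberg bond orders in the IAO basis and charges are IAO charges, at B3LYP-D3(BJ)/def2-SVP. At the saddle point the two drawn multiple bonds carry a bond order of 2.19 for C9-N1 at the transition state and a bond order of 1.65 for C2-C4. The new contacts stand side by side in one comparison: the bond order of S6-C4 at the transition state, 0.13, is smaller than that of C9-C2, 0.25.

Which way does electron density travel between the partners? On this the calculation is direct: partner B has given up 0.11 e of charge at the transition state, and partner A has taken up 0.11 e of charge at the transition state. And which pair of frontier orbitals lies closer? The gap from the HOMO of partner A to the LUMO of partner B at B3LYP-D3(BJ)/def2-SVP, 6.7 eV, is larger than the gap from the HOMO of partner B to the LUMO of partner A at B3LYP-D3(BJ)/def2-SVP, 4.3 eV.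

One question remains: how far along the path does the saddle point lie? Along the path the bonds change in one stage. C9-C2 has made 25% of its change in bond order at the transition state, and S6-C4 has made 13% of its change in bond order. The two forming bonds have made 19% of their change in bond order on average. The blind forecast that the transition state would be early holds: the transition state is early.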